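Start with what the drawings alone allow. In `c1ccc([N+:1](=[CH2:3])[O-:5])cc1` the nitrogen N1 carries a phenyl ring, a formal positive charge, a double bond to the methylene carbon C3 and a single bond to the oxygen O5, which bears the formal negative charge. C3 holds nothing but its two hydrogens. The other molecule, `C1[CH:2]=[CH:7]1`, is a ring of three carbons: C2 and C7 share the double bond, each has one hydrogen, and both are tied to the same methylene carbon.

The product `c1ccc([N:1]2[CH2:3][C@H:2]3C[C@H:7]3[O:5]2)cc1` tells which bonds have to change. C3-C2 forms and O5-C7 forms, two new bonds. C3-N1 drops to a single bond, and C2-C7 drops to a single bond as well. N1 and O5 are joined in the product as they were at the start, now without formal charges. The small carbon ring stays closed and shares its C2-C7 edge with the new ring. At the transition state the reacting atoms form a ring of five atoms, and its shape is exo.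

That is all the drawings settle. What remains open? Where on the path does the energy reach its top? How high is that top? How far have the two new bonds come there, and does one of them outrun the other? Do the bonds change in one go or in separate stages?

Two conventions are needed before any number is worth reading. On the electronic side, charges are IAO charges and bond orders are Wiberg bond orders in the IAO basis. On the energy side, what follows is electronic energy at B3LYP-D3(BJ)/def2-SVP in the gas phase wherever nothing else is named, with each barrier counted from the complex of the two partners.

The place to begin is the reactant end of the path, and the thing to look at is the distance across each of the two gaps. There, 1% into the stretch of the path in which the bonds change, the electronic energy at B3LYP-D3(BJ)/def2-SVP in the gas phase stands at 1.4 kcal/mol above the complex of the two partners; C3-C2 is 2.69 Å long (bond order 0.08), O5-C7 is 2.53 Å long (0.08).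

Next, the position of the top. According to the calculation, the transition state lies at 28% of the stretch of the path in which the bonds change. A sceptic wants that position judged by the bonds themselves, and judged by how far the bond changes have come, the transition state is early. Of the two new bonds at that point, C3-C2 and O5-C7 are about equally far along at the transition state.

How high is it? The path's own top amounts to a barrier of 3.4 kcal/mol in electronic energy above the complex of the two partners at B3LYP-D3(BJ)/def2-SVP in the gas phase. One functional is one opinion, and a second one on the same geometry returns a barrier of 6.1 kcal/mol in electronic energy above the complex of the two partners at ωB97M-V/def2-TZVP//B3LYP-D3(BJ)/def2-SVP in the gas phase.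

Does anything interrupt the changes on the way? In the computed path, along the path the bonds change in one stage. For each bond the midpoint of its change can be located: C3-C2 is half changed at 47% of the stretch of the path in which the bonds change, and O5-C7 is half changed at 55% of that stretch.

What is left to check is the product side, where the questions are how close the two contacts have drawn to ordinary single bonds and where the energy stands relative to the starting complex. Toward that end, 74% into the stretch of the path in which the bonds change, the electronic energy at B3LYP-D3(BJ)/def2-SVP in the gas phase stands at 21.9 kcal/mol below the complex of the two partners; C3-C2 is 1.76 Å long (bond order 0.84), O5-C7 is 1.87 Å long (0.68).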